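On seeing `s1ccc2c1C[C@H](C[N:9](CCC[CH2:2][Br:6])Cc1ccccc1)OC21CCN(Cc2ccccc2)CC1>>[Br-:6].C([N+:9]1(Cc2ccccc2)[CH2:2]CCC1)[C@H]1Cc2c(C3(CCN(Cc4ccccc4)CC3)O1)ccs2`, the forecaster reasoned that a neutral molecule would become a separated cation and anion. The step is a ring closure in which an amine expels bromide from its own chain. The chain on N9 has four carbons, and its terminal carbon C2 carries Br6. N9 also bears a benzyl group and a methylene group joined to the ring that holds the oxygen. The new ring in the product has five members. Two bonds change: C2-N9 forms and Br6-C2 breaks.

The forecaster reasoned that the transition state would have to build up charge separation. The forecaster judged this to be the main reason for the barrier. The forecaster argued that a primary carbon at C2 and bromide as a good leaving group would lower the cost. The benzyl group and the branched side methylene on the nitrogen should add to it. The tether should keep N9, C2 and Br6 from a linear arrangement, and that should add some cost too. The departing bromide should gain stabilisation from polarised hydrogens nearby and from the developing ammonium centre.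

For the geometry, the forecaster reasoned that a charge-separating substitution would have a transition state late on the bond-breaking side, because the ions would be high in energy until close together. The carbon-bromine bond should therefore be stretched well beyond its normal length. The forecaster expected the forming C2-N9 bond to be fairly advanced. The ring constraint should keep it somewhat longer than a usual ammonium bond.

OrbMol v2 (a neural network potential) produced the energies and geometries. Gas-phase electronic energy is meant, measured from the path's first minimum, unless said otherwise. For the height of this step, the calculation shows a barrier that comes to 24.1 kcal/mol. The blind forecast of 23.0 kcal/mol for the barrier lies 1.1 kcal/mol under the calculated value. This step carries a reaction energy of 7.4 kcal/mol between the two end minima, where the products lie together as an ion pair. The barrier is that of one starting conformer.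

For the two changing bonds, Wiberg bond orders come from GFN2-xTB. The two bonds carry a bond order of 0.32 for C2-N9 in the transition state and a bond order of 0.55 for Br6-C2.

Lengths come next. For the bond that breaks, the calculation gives a Br6-C2 distance of 1.96 Å at the path's start. For the bond that forms, the optimised structure shows C2-N9 of length 1.53 Å at the path's product end. The computed geometry of the saddle point places C2-N9 at 2.04 Å at the saddle. The guess of 2.05 Å for C2-N9 is 0.01 Å longer than the calculated value. The other changing bond appears with Br6-C2 of length 2.49 Å in the transition state. The forecast of 2.60 Å for Br6-C2 is 0.11 Å longer than the calculated value. The potential approximates ωB97M-V with def2-TZVPD. The uphill reaction energy belongs to the gas phase. A polar solvent stabilises the ammonium and bromide ions, and there such a ring closure runs downhill.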